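Start at the reactant end of the path, with the two molecules as drawn, and read the step with me: `C=C[C:8](C(=O)OC)=[N+:3]=[N-:6].FC(F)[C:4]#[CH:1]>>C=C[C@:8]1(C(=O)OC)[N:3]=[N:6][CH:1]=[C:4]1C(F)F`. On the left you have `C=C[C:8](C(=O)OC)=[N+:3]=[N-:6]`. Look at C8: it carries a vinyl group and the ester group, and it is doubly bonded to N3. N3 bears the formal positive charge, and N6, at the end of the chain, the formal negative charge. Beside it you have `FC(F)[C:4]#[CH:1]`. There C4 carries the difluoromethyl group and is triply bonded to C1, and C1 carries the one hydrogen. At this end of the path, C8 and C4 stand unbonded, and so do N6 and C1.

The step drawn here, read from left to right, is a 1,3-dipolar cycloaddition of a diazo compound to an alkyne.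

Now read the right-hand side, `C=C[C@:8]1(C(=O)OC)[N:3]=[N:6][CH:1]=[C:4]1C(F)F`. Follow the ring round from C8: N3, N6, C1, C4, and back to C8. That makes five atoms in the ring. Two bonds must form to close it, C8-C4 and N6-C1. C8-N3 drops to a single bond in the ring as drawn. C4-C1, triple on the left, is double on the right. C8 now bears the vinyl group, the ester group, N3 and C4.

What stays open for you is where the transition state lies, how high it stands and how far the new bonds have come there. Those questions need a scale. What follows is electronic energy at B3LYP-D3(BJ)/def2-SVP in the gas phase, with each barrier counted from the complex of the two partners, wherever nothing else is named. For the bonds, by bond order is meant the Wiberg bond order in the IAO basis, by charge the IAO charge.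

Where does the transition state lie? The transition state lies at 37% of the stretch of the path in which the bonds change. And how high does it stand? The calculation finds a barrier of 20.3 kcal/mol in electronic energy above the complex of the two partners at B3LYP-D3(BJ)/def2-SVP in the gas phase. Right beside it stands a barrier of 23.2 kcal/mol in electronic energy above the complex of the two partners at ωB97M-V/def2-TZVP//B3LYP-D3(BJ)/def2-SVP in the gas phase.

How far have the two forming bonds, C8-C4 and N6-C1, come at that saddle point? At the transition state the two forming bonds stand, on average, at 29% of their change in bond order; under 40% counts as early and over 60% as late, so it is early; the per cent of the stretch measures something else, the place on the way. As for the course of the step, along the path the bonds change in one stage.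

Now look at the distance from C8 to C4 and the distance from N6 to C1. The point at 50% of the stretch of the path in which the bonds change has an electronic energy at B3LYP-D3(BJ)/def2-SVP in the gas phase of 18.1 kcal/mol above the complex of the two partners, with 2.16 Å for C8-C4 (bond order 0.42), 2.00 Å for N6-C1 (0.52).

Stay with C8 and C4, and with N6 and C1, and read on along the path. The point at 99% of that stretch has an energy of -24.9 kcal/mol, with 1.61 Å for C8-C4 (bond order 0.91), 1.48 Å for N6-C1 (1.05).

The point at 99% of that stretch is not the path's end: its energy stands 10.7 kcal/mol above the minimum at the product end of the path. The calculation gives a reaction energy that comes to -35.6 kcal/mol in electronic energy between the minima at the two ends of the path at B3LYP-D3(BJ)/def2-SVP in the gas phase.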